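Groups at the reacting atoms, straight from the drawing: `CCC[C:4]1([S@@:9](C)=[O:3])CC[CH2:7]1>>CCC[C:4]1=[CH:7]CC1.C[S:9][OH:3]`. The step drawn here, read from left to right, is a sulfoxide syn elimination. C4 is a ring carbon of a cyclobutane and carries a propyl chain and the sulfinyl sulfur S9; S9 holds a methyl group and the oxygen O3, and its configuration is drawn as a defined one. Next to C4 in the ring stands C7, a methylene carbon, and H7 is one of its two hydrogens. The C4-S9 bond breaks. H7 passes from C7 to O3: H7-C7 breaks and H7-O3 forms. C7-C4 rises to a double bond. The hydrocarbon product is a cyclobutene with the propyl chain on the alkene carbon C4 and one hydrogen on C7. The other product is methanesulfenic acid: S9 bears the methyl group and O3, and O3 bears the former H7. The sulfur-oxygen link, drawn double in the sulfoxide, is drawn single there. Every barrier is taken from the reactant at its lowest located minimum; the level is B3LYP-D3(BJ)/def2-SVP throughout, and the kind of energy is electronic; the structures are the gas-phase ones throughout, and a solvent model is laid on them in single-point calculations. This step's barrier stands at 26.8 kcal/mol in the gas phase and at 29.1 kcal/mol in a conductor-like polarizable continuum model of acetonitrile: a change of +2.3 kcal/mol. Among the steps counted for the class, 127 in all, the median of the shifts is +2.0 kcal/mol, and +0.8 kcal/mol to +3.0 kcal/mol is the span of eight in ten; this step is not one of the counted; it lies within that span. If a further step of this class is in question, add 2.0 kcal/mol to its barrier in the gas phase to estimate the one in the conductor-like model of acetonitrile; that estimate has a margin of 1.2 kcal/mol, the farthest that the span runs from its median; what the margin covers is the shift's spread among the counted steps, not a model's error; with 1.2 kcal/mol of margin on 2.0 kcal/mol, eight cases of ten share the sign of the shift, while its size runs from +0.8 kcal/mol to +3.0 kcal/mol: which way is settled, how far is not. With this step's own numbers the rule reads 26.8 kcal/mol plus 2.0 kcal/mol, or 28.8 kcal/mol; in the conductor-like model of acetonitrile the calculation finds 29.1 kcal/mol; the gap, 0.3 kcal/mol, lies inside the margin; with nothing added the gap would be 2.3 kcal/mol. With the geometries unchanged, a better level, ωB97M-V/def2-TZVP, gives this step a gas-phase barrier of 39.7 kcal/mol.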